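Problem. A three-membered ring ketone opens to an open-chain aldehyde: `C[C@H:6]1[C:4](=O)[C@:3]1(N)O>>C/[C:6]([CH:4]=O)=[C:3](\N)O`. How high is the barrier of this step, and what is its reaction energy? On the convention wanted: barriers are counted from the reactant as the data set optimised it on its own; unless something else is named they are given in electronic energy, in the gas phase, at B3LYP-D3/TZVP. Bond orders and charges are ours, at B3LYP-D3(BJ)/def2-SVP on the geometries of the RGD1 data set; the energies are that set's own, at B3LYP-D3/TZVP; the set assigned the saddle point to this reaction with a trained classifier, and it reports no path followed from it at a DFT level. The data set lists this step in the opposite direction: the side told here as the reactant is the one that it lists as the product, and the barrier told here is counted from the data set's own energies of the saddle point and of that side.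

Solution. What has to be known before any energy is asked for? To begin with, what the drawn structures say. In the reactant `C[C@H:6]1[C:4](=O)[C@:3]1(N)O` three carbons make the ring: C6, which bears a methyl group and H6; C4, the carbonyl carbon; and C3, which bears the amino group and the hydroxyl group. In the product `C/[C:6]([CH:4]=O)=[C:3](\N)O` there is no ring. C4 has become an aldehyde carbon that holds the former H6, and it remains attached to C6 alone.

Which bonds change, then? C3-C4 breaks, and this opens the ring. C6-H6 breaks. C4-H6 forms. C3-C6 rises to a double bond. The hydrogen changes its place between two neighbouring carbons, C6 and C4, while the ring bond on the other side of C4 is given up.

What kind of transition state does this need? The reacting atoms are C3, C4, C6 and H6, and they form a ring of four atoms at the saddle point. Where does H6 stand in that one picture, and how stretched is the ring bond? The calculation gives C6-H6 at 1.61 Å and C3-C4 at 1.66 Å and C4-H6 at 1.23 Å at the transition state.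

Distances alone do not say how much bonding is left. A measure is needed: by bond order is meant the Wiberg bond order in the IAO basis, by charge the IAO charge, at B3LYP-D3(BJ)/def2-SVP on the data set's geometries. What remains of the two bonds that break? In the calculation, the bond order of C6-H6 at the transition state, 0.28, is smaller than that of C3-C4, 0.65. What has the new bond to hydrogen reached, and what of the bond drawn double in the product? The calculation finds a C4-H6 bond order of 0.52 at the transition state and a C3-C6 bond order of 1.03.

How do these values stand as shares of each bond's own change between reactant and product? For the hydrogen, C6-H6 has made 69% of its change in bond order, and C4-H6 has made 57% of its change in bond order. For the ring bond, C3-C4 has made 29% of its change in bond order. Set side by side, C6-H6 is further along than C3-C4 at the transition state, and C4-H6 is further along than C3-C4 at the transition state. Where does that place the saddle point as a whole? On the calculated shares, the three forming and breaking bonds have made 52% of their change in bond order on average at the transition state, and the saddle point is central.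

Does the hydrogen carry charge in this picture? The calculation assigns a charge of 0.20 e on H6 at the transition state, with a charge of 0.18 e on C4 and a charge of -0.04 e on C6.

Now the energies. How high is the saddle point? The calculation gives a barrier in electronic energy at B3LYP-D3/TZVP in the gas phase (above the reactant as the data set optimised it on its own) that comes to 65.7 kcal/mol. What does the opening of the ring return? The calculation gives a reaction energy in electronic energy at B3LYP-D3/TZVP in the gas phase (between the molecules of the two sides, each as the data set optimised it on its own) that comes to -36.1 kcal/mol. And what does the way back cost? For the back reaction the calculation gives a 101.8 kcal/mol reverse barrier in electronic energy at B3LYP-D3/TZVP in the gas phase (above the product as the data set optimised it on its own).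

Answer: a barrier of 65.7 kcal/mol in electronic energy at B3LYP-D3/TZVP in the gas phase (above the reactant as the data set optimised it on its own); a reaction energy of -36.1 kcal/mol in electronic energy at B3LYP-D3/TZVP in the gas phase (between the molecules of the two sides, each as the data set optimised it on its own).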